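How high is the barrier of this cycloaddition, and what does "the barrier" actually mean here?

Let us begin with the structures. In `CC(C)C[C:1](=[O:10])[CH:9]=[C:6]=[O:2]`, the isobutyl group sits on the carbonyl carbon C1, which carries O10. C9 links C1 to the ketene carbon C6, and C6 carries O2. In `[CH:4]#[C:3]OC`, the methoxy group sits on the alkyne carbon C3, while C4 is the terminal carbon with its hydrogen. The whole step is drawn as `CC(C)C[C:1](=[O:10])[CH:9]=[C:6]=[O:2].CO[C:3]#[CH:4]>>CO[c:3]1[c:6](=[O:2])[cH:9][c:1](CC(C)C)[o:10][cH:4]1`.

The step drawn here, read from left to right, is a [4+2] cycloaddition of an alpha-oxoketene with an alkyne to a 4H-pyran-4-one.

Two new bonds form, O10-C4 and C6-C3. The product as drawn holds a six-membered ring.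

Now look at what one might predict from these structures alone. The forecaster reasoned that the ketene carbon C6 should be strongly electrophilic. It reasoned that the methoxy group should feed electron density into the alkyne. The forecaster expected this pairing to lower the barrier against an unactivated alkyne. It judged that the regiochemistry as drawn would use the pairing only in part. It expected the transition state to lie somewhat above a perfectly matched one. Still, the forecaster thought the planar, preorganized four-atom unit should be very reactive. For the overall step, the forecaster expected a negative reaction energy. It reasoned that a high-energy ketene pi bond and an alkyne pi bond would be traded for two new bonds. It also expected the new conjugated ring to add to that gain.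

Now we need a convention for the count. Barriers are counted from the separated molecules; unless something else is named they are given in electronic energy, in the gas phase, at ωB97M-V/def2-TZVP//B3LYP-D3(BJ)/def2-SVP. The calculation finds a 25.3 kcal/mol barrier in electronic energy above the separated molecules at ωB97M-V/def2-TZVP//B3LYP-D3(BJ)/def2-SVP in the gas phase. The blind forecast of 17.0 kcal/mol for the barrier in electronic energy above the separated molecules at ωB97M-V/def2-TZVP//B3LYP-D3(BJ)/def2-SVP in the gas phase came out 8.3 kcal/mol too low.

The separated molecules are one possible start. The two partners can also rest together in a complex, the minimum at the reactant end of the path. That start brings a 29.0 kcal/mol barrier in electronic energy above the complex of the two partners at ωB97M-V/def2-TZVP//B3LYP-D3(BJ)/def2-SVP in the gas phase.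

The gap between the two zeros can also be read at the level of the geometries. Counted from the complex of the two partners the barrier in electronic energy at B3LYP-D3(BJ)/def2-SVP in the gas phase is 5.4 kcal/mol higher than counted from the separated molecules. Keep basis-set superposition in mind: with a double-zeta basis, partners that sit close use each other's basis functions, so the complex and the saddle point both come out a few kcal/mol too low relative to the separated molecules.

Now keep the structures and change the method. On the geometries optimised at B3LYP-D3(BJ)/def2-SVP, the saddle point's and those of the minima on both sides, the barrier in electronic energy above the separated molecules in the gas phase comes to 17.2 kcal/mol at B3LYP-D3(BJ)/def2-SVP, 22.7 kcal/mol at M06-2X/6-31G(d), 26.7 kcal/mol at ωB97X-D/def2-TZVP and 25.3 kcal/mol at ωB97M-V/def2-TZVP. Take the geometry's own level as the reference. Going from B3LYP-D3(BJ)/def2-SVP to M06-2X/6-31G(d)//B3LYP-D3(BJ)/def2-SVP, in electronic energy in the gas phase, raises the barrier, counted from the separated molecules, by 5.5 kcal/mol. Likewise, going from B3LYP-D3(BJ)/def2-SVP to ωB97X-D/def2-TZVP//B3LYP-D3(BJ)/def2-SVP, in electronic energy in the gas phase, raises the barrier, counted from the separated molecules, by 9.5 kcal/mol.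

Where does the step lead? It ends with a reaction energy in electronic energy between the minima at the two ends of the path at ωB97M-V/def2-TZVP//B3LYP-D3(BJ)/def2-SVP in the gas phase that comes to -57.1 kcal/mol. It also shows a reaction energy in electronic energy between the minima at the two ends of the path at B3LYP-D3(BJ)/def2-SVP in the gas phase that comes to -61.5 kcal/mol. The calculation adds a reaction energy in electronic energy between the separate, relaxed molecules of the two sides at ωB97M-V/def2-TZVP//B3LYP-D3(BJ)/def2-SVP in the gas phase that comes to -60.8 kcal/mol. The blind forecast of -55.0 kcal/mol for the reaction energy in electronic energy between the separate, relaxed molecules of the two sides at ωB97M-V/def2-TZVP//B3LYP-D3(BJ)/def2-SVP in the gas phase came out 5.8 kcal/mol too high.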